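Two small molecules stand in this drawing, and the groups on their reacting atoms can be read straight off it: `Fc1cccc([C:2]([CH:9]=[C:1]=[O:8])=[O:7])c1.C[C:10]#[C:3]C>>C[c:10]1[o:7][c:2](-c2cccc(F)c2)[cH:9][c:1](=[O:8])[c:3]1C`. The left-hand molecule is a ketene with a ketone next to it. C1 is the central ketene carbon, carrying O8 and joined to C9 by a double bond. C9 has one hydrogen and links the ketene to C2. C2 is the ketone carbon: it carries O7 and a phenyl ring, and that ring has a fluorine meta to C2. The right-hand molecule is a plain alkyne. C10 and C3 are joined by a triple bond, and each carries one methyl group.

Now walk along the atoms. Starting at O7 and going through C2 and C9 to C1, the ketene molecule offers a chain of four atoms with an open end on each side. The alkyne offers two carbons to bridge those ends. The product, `C[c:10]1[o:7][c:2](-c2cccc(F)c2)[cH:9][c:1](=[O:8])[c:3]1C`, is a six-membered ring with one oxygen in it and a ketone carbon opposite that oxygen. The drawing joins O7 to C10 and C1 to C3, and those are the two bonds that form. Around the chain, O7-C2 drops to a single bond, C2-C9 gains double-bond character and C9-C1 drops to a single bond. C10-C3 goes from triple to double. O8 stays on C1 as the ketone oxygen of the product, the phenyl ring stays on C2, and C9 keeps its hydrogen. The alkyne is symmetric, so it gives one product whichever end meets O7. Nothing leaves: every atom of both molecules is in the product.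

What does it cost to reach the saddle point of this step?

No structure was relaxed in a solvent: each number there rests on single points at the gas-phase geometries and is set against the gas phase; energies are electronic, at B3LYP-D3(BJ)/def2-SVP, the barrier counted from the complex of the two partners; 0.5 kcal/mol or less counts as about the same. For this step the calculation finds a barrier of 20.8 kcal/mol in the gas phase. C1 and O7 are the two atoms of the ketene molecule that take new bonds. In the conductor-like model acetonitrile raises the barrier by 0.4 kcal/mol and toluene raises it by 0.2 kcal/mol: both count as about the same as in the gas phase. In SMD acetonitrile raises the barrier by 0.4 kcal/mol and toluene lowers it by 0.4 kcal/mol: both count as about the same as in the gas phase. Between the conductor-like model and SMD the barrier differs most for toluene: by 0.6 kcal/mol, SMD's being the lower. The charges are IAO charges. As drawn, C1 and C9 are the ketene carbons, O8 the ketene oxygen, C2 and O7 the ketone carbon and its oxygen, and C3 and C10 the alkyne carbons, with O7-C10 and C1-C3 as the new bonds and O7-C2, C2-C9, C9-C1 and C10-C3 as the bonds that change their bond order. At the transition state the labelled atoms bear about as much charge, signs aside, as at the reactant end of the path. Of every 100 steps computed alike whose labelled atoms bear about as much charge, signs aside, at the transition state, acetonitrile in the conductor-like model lowers the barrier in 46, leaves it about the same in 36 and raises it in 18: this step is one of the 36 with about the same barrier; in SMD acetonitrile leaves this step's barrier about the same.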